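`[N-:2]=[N+:1]=[O:8].CC(=O)c1ccc([C:6]#[CH:5])cc1`

Two bonds have to be made here, O8-C5 and N2-C6, and the drawing shows none that has to be broken outright. Take nothing on trust, and start from what is drawn: `[N-:2]=[N+:1]=[O:8].CC(=O)c1ccc([C:6]#[CH:5])cc1>>CC(=O)c1ccc(-[c:6]2[n:2][n:1][o:8][cH:5]2)cc1`. As drawn, from left to right, this step is a 1,3-dipolar cycloaddition of nitrous oxide to an alkyne.

In the three-atom partner N1 sits in the middle, bonded to N2 and to O8; N2 carries the formal negative charge and N1 the formal positive one. In the alkyne, C5 bears the hydrogen and C6 bears the benzene ring, and that ring holds an acetyl group opposite the alkyne. The drawing pairs the ends off: O8 goes to C5, N2 goes to C6. N1 stays between N2 and O8, so a ring of five atoms closes: O8, N1, N2, C6, C5. Three of these atoms come from nitrous oxide and two from the alkyne. The hydrogen stays on C5. The benzene ring and its acetyl group stay outside the new ring, attached through C6. That much can be read off the drawn structures and needs no calculation. Everything past it does, and a sceptic will want the terms stated plainly. Energies are given in electronic energy at B3LYP-D3(BJ)/def2-SVP in the gas phase and a barrier is counted from the complex of the two partners, unless something else is named. Bond orders are Wiberg bond orders in the IAO basis and charges are IAO charges.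

Start with the two pairs of atoms that must join, O8 with C5 and N2 with C6. What lengths and bond orders do they show at a point near the start of the stretch? The point at 4% of the stretch of the path in which the bonds change has an electronic energy at B3LYP-D3(BJ)/def2-SVP in the gas phase of 20.0 kcal/mol above the complex of the two partners, with 2.36 Å for O8-C5 (bond order 0.08), 2.40 Å for N2-C6 (0.08).

The next thing to pin down is the transition state. Where does it lie? 33% of the stretch of the path in which the bonds change lies before the transition state. How high does the calculation put it? The climb comes out as a barrier of 28.5 kcal/mol at B3LYP-D3(BJ)/def2-SVP in the gas phase, in electronic energy, above the complex of the two partners. Beside it stands a barrier of 32.4 kcal/mol at ωB97M-V/def2-TZVP//B3LYP-D3(BJ)/def2-SVP in the gas phase, in electronic energy, above the complex of the two partners. How far have the bonds come at that transition state? Judged by how far the bond changes have come at the transition state, 27% on average (under 40% early, over 60% late), the transition state is early; the per cent of the stretch says where it lies on the way, which is another measure. The path runs in one stage.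

That leaves the two new bonds themselves, O8-C5 and N2-C6. What lengths and bond orders do they show near the close of the stretch? The point at 96% of the stretch of the path in which the bonds change has an electronic energy at B3LYP-D3(BJ)/def2-SVP in the gas phase of 30.0 kcal/mol below the complex of the two partners, with 1.43 Å for O8-C5 (bond order 1.09), 1.47 Å for N2-C6 (1.13). At 96% of that stretch the path is not yet at its end: the energy there lies 10.8 kcal/mol above the minimum at the product end of the path. The calculation puts the whole step at a -40.8 kcal/mol reaction energy at B3LYP-D3(BJ)/def2-SVP in the gas phase, in electronic energy, between the minima at the two ends of the path.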